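For the step `C[C:5](C)(C)[N@H+:2](C(N)=O)[O-:8]>>C[C:5](C)(C)[O:8][NH:2]C(N)=O`, how high is the barrier, how long are the two changing bonds at the transition state, and what kind of transition state is it?

The forecaster could see the structures, the bonds that change, the level, the medium and the question, and it could see no number from the calculation. The structures show this much. In the reactant, N2 bears a formal positive charge and holds four partners: a hydrogen, the oxygen O8 with its formal negative charge, the carbamoyl group, and C5, the central carbon of a tert-butyl group. In the product, C5 is bound to O8, N2 keeps its hydrogen and its carbamoyl group, and both formal charges are gone. So one bond breaks, C5-N2, and one forms, C5-O8, while the nitrogen-oxygen bond stays in place. The tert-butyl group thus moves between two neighbouring atoms.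

The forecaster reasoned that the three methyl groups on C5 would stabilise carbocation character as C5-N2 stretched. It thought that loosening the old bond would therefore cost less before the new one was well formed. It reasoned that the carbonyl of the carbamoyl group would accept the lone-pair density freed on N2. It judged that the anionic oxygen next to C5 would ease the shift, and that the three-membered arrangement would still cost energy. The forecaster concluded that the barrier would be set by the balance of these effects. The forecaster expected the neutral product to be far more stable than the charge-separated reactant. It reasoned that a strongly exothermic shift should have a transition state resembling the reactant; it concluded that this transition state would be early. It expected C5-N2 to be stretched, and it expected the C5-O8 contact to be somewhat longer.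

The answer starts with the energies: how far apart do the two ends of the path lie, and how high is the pass between them? What follows is electronic energy at ωB97M-V/def2-TZVP on geometries from B3LYP-D3(BJ)/def2-SVP in the gas phase wherever nothing else is named, with each barrier counted from the minimum at the reactant end of the path. The step comes with a -19.4 kcal/mol reaction energy in electronic energy between the minima at the two ends of the path at ωB97M-V/def2-TZVP//B3LYP-D3(BJ)/def2-SVP in the gas phase. For the climb to the transition state, the calculation gives a barrier of 53.5 kcal/mol in electronic energy above the minimum at the reactant end of the path at ωB97M-V/def2-TZVP//B3LYP-D3(BJ)/def2-SVP in the gas phase. The blind forecast of 27.0 kcal/mol for the barrier in electronic energy above the minimum at the reactant end of the path at ωB97M-V/def2-TZVP//B3LYP-D3(BJ)/def2-SVP in the gas phase lies 26.5 kcal/mol under the calculated value.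

How long is each changing bond at the saddle point? The bond that breaks starts as C5-N2 at 1.56 Å at the reactant end of the path, and the optimised transition state has C5-N2 at 2.09 Å at the transition state. The forecast of 1.98 Å for C5-N2 is 0.11 Å shorter than the calculated value and counts as a hit. The bond that forms stands as C5-O8 at 1.46 Å at the product end of the path, and the transition state has C5-O8 at 2.15 Å at the transition state. The forecast of 2.20 Å for C5-O8 is 0.05 Å longer than the calculated value and counts as a hit.

What moves at the saddle point? The computed structure has a single imaginary frequency of 701i cm-1. C5-O8 makes up 37% of the stretching of the two forming and breaking bonds in the imaginary mode, and C5-N2 makes up 63% of the stretching of the two forming and breaking bonds in the imaginary mode.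

The electronic picture comes next. Charges are IAO charges and bond orders are Wiberg bond orders in the IAO basis, at B3LYP-D3(BJ)/def2-SVP. How does the charge on the three reacting atoms compare between the reactant and the transition state? N2 carries a charge of 0.09 e on N2 at the reactant end of the path and a charge of -0.16 e on N2 at the transition state. C5 carries a charge of 0.15 e on C5 at the reactant end of the path and a charge of 0.34 e on C5 at the transition state. O8 carries a charge of -0.66 e on O8 at the reactant end of the path and a charge of -0.64 e on O8 at the transition state.

Bond orders say how far each bond has come. The transition state has a bond order of 0.24 for C5-O8 and a bond order of 0.29 for C5-N2. C5-O8 has covered 21% of the way to its product bond order, and C5-N2 has covered 67% of the way to its product bond order. At the transition state, C5-O8 is less advanced than C5-N2. On average the two forming and breaking bonds stand at 44% of their change in bond order at the transition state. Along the path the bonds change in one stage. The blind forecast that the transition state would be early does not hold: this is a central transition state.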